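`C1CC[C:5](=[CH2:8])[C:6](=[CH2:7])C1.C=C[CH:2]=[O:3]`

The ring in which the bonds change has six atoms, C2, O3, C8, C5, C6 and C7, and they come from the two molecules of this reaction: `C1CC[C:5](=[CH2:8])[C:6](=[CH2:7])C1.C=C[CH:2]=[O:3]>>C=C[C@@H:2]1[CH2:7][C:6]2=[C:5](CCCC2)[CH2:8][O:3]1`.

The step drawn here, read from left to right, is a hetero-Diels-Alder reaction of a diene with a heterodienophile.

What are the two molecules on the left? The diene `[CH2:7]=[C:6]1CCCC[C:5]1=[CH2:8]` is a cyclohexane ring with a methylene group on each of two neighbouring ring carbons, C5 and C6; C8 is the methylene end on C5 and C7 the one on C6. The heterodienophile `C=C[CH:2]=[O:3]` is an aldehyde: its carbonyl carbon C2 carries one hydrogen and a vinyl group, and its carbonyl oxygen is O3. No atom on either side carries a formal charge.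

Which bonds change? Two bonds form, C7-C2 and C8-O3. C2-O3, C7-C6 and C5-C8 each drop to a single bond, and C6-C5 rises to a double bond.

What stands on the right? The product `C=C[C@@H:2]1[CH2:7][C:6]2=[C:5](CCCC2)[CH2:8][O:3]1` is one molecule with two six-membered rings that share C5 and C6. One of these rings holds O3 as an ether oxygen, and the other is all carbon.

What sits at the reacting atoms there? C2 is a stereocentre, drawn with one configuration, and it bears the vinyl group. The transition state is endo, with vinyl as the reference group.

The level is B3LYP-D3(BJ)/def2-SVP in the gas phase, for geometries and harmonic frequencies too; for both reaction energies the reactant side's energy is taken off the product side's: a difference between the separate, relaxed molecules of the two sides; throughout this class two molecules become one. The electronic reaction energy of this step, -27.0 kcal/mol, becomes -22.3 kcal/mol with zero-point energy: the correction amounts to +4.7 kcal/mol. Every vibration keeps some energy even at absolute zero, its zero-point energy; where two molecules join, part of their translation and rotation turns into new vibrations, which add to the product side's zero-point energy. Over all 22,029 computed steps in which two molecules become one, whatever their class, none larger than 28 non-hydrogen atoms, around a median of +4.5 kcal/mol, four in five of the corrections lie from +3.4 kcal/mol to +5.6 kcal/mol; without a class to go by, the estimate is the electronic reaction energy plus 4.5 kcal/mol, give or take 1.1 kcal/mol. That count is mostly of cycloadditions, though, and a whole class of any kind can lie outside its margin. In this class by itself 648 steps are counted: a median correction of +5.0 kcal/mol, with four in five from +3.4 kcal/mol to +5.7 kcal/mol; this step's own correction lies inside that range. To estimate the reaction energy with zero-point energy of a further step of this class, add 5.0 kcal/mol to its electronic reaction energy and allow 1.6 kcal/mol, that range's farthest reach from its median; neither margin says how accurate a reaction energy is at this level: each measures the spread of the correction. For this step the count of molecules alone leads to -22.5 kcal/mol, the calculation to -22.3 kcal/mol: a gap of 0.2 kcal/mol, inside the count's margin of 1.1 kcal/mol. By the class's rule the estimate is -27.0 kcal/mol plus 5.0 kcal/mol, or -22.0 kcal/mol: a gap of 0.3 kcal/mol to the computed -22.3 kcal/mol, inside that rule's margin of 1.6 kcal/mol; on this step the rule by the count of molecules is the closer of the two.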